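I have one reaction in front of me: `C[C:3](N)=[O:7].[H]/N=[CH:1]/[CH2:4]C>>[H]/N=[CH:1]/[O:7][C:3](C)(N)[CH2:4]C`.

The forecaster thought of a four-centre metathesis on seeing it. The forecaster pictured a carbon-carbon bond adding across a carbonyl group in one event.

I read the drawing for myself before going on. Partner A is `[H]/N=[CH:1]/[CH2:4]C`, which bears C1 and C4, and partner B is `C[C:3](N)=[O:7]`, which bears C3 and O7. C1 is the imine carbon. C4 is the methylene carbon of the ethyl group on C1. C3 is the carbonyl carbon, and it carries a methyl group and an amino group. O7 is the carbonyl oxygen. In the product, C3 carries the ethyl group through C4, and O7 links C3 to C1. C1 still has its double bond to nitrogen there.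

Now the bookkeeping. C4-C3 forms. C1-O7 forms. C4-C1 breaks. C3-O7 drops to a single bond. The reacting atoms C1, C4, C3 and O7 make a ring of four atoms at the transition state. I commit to that list and move on.

I follow the forecaster next. The forecaster reasoned that an alkyl group should migrate poorly in such a ring. The forecaster argued that saturated C4 would have no lone pair or pi system to support a bridged arrangement. The forecaster thought that the amino group would push electron density into the carbonyl and make C3 a reluctant acceptor. It expected the ring to be electronically poor. The forecaster judged that the step should be endothermic overall, since the amide group would be lost and C3 would become a quaternary centre. The forecaster inferred a late transition state from that. The forecaster concluded that the barrier should rank with those of thermally forbidden four-centre alkyl transfers. It pictured C4-C1 stretched at the transition state, and it expected C4-C3 to be already shorter than the breaking bond.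

I stop the forecast here and turn to the calculation. One thing at a time.

The transition state has a single imaginary frequency of 485i cm-1, and the path runs in one stage. What moves in that mode? C4-C1 makes up 76% of the stretching of the three forming and breaking bonds in the imaginary mode.

Now the lengths, one bond after another. The new carbon-carbon bond has C4-C3 at 1.54 Å at the product end of the path and C4-C3 at 2.43 Å at the transition state. The forecast of 2.10 Å for C4-C3 was 0.33 Å too short.

I go to the old carbon-carbon bond. The optimised structure has C4-C1 at 1.50 Å at the reactant end of the path and C4-C1 at 2.04 Å at the transition state. The forecast of 2.25 Å for C4-C1 was 0.21 Å too long.

Now the bond to oxygen. Its two lengths are C1-O7 at 1.48 Å at the transition state and C1-O7 at 1.33 Å at the product end of the path.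

Lengths alone leave me short of a measure of progress, so I need bond orders. The charges are IAO charges and the bond orders are of Wiberg's kind, in the IAO basis, at B3LYP-D3(BJ)/def2-SVP. The transition state carries a C4-C3 bond order of 0.18 at the transition state, a C1-O7 bond order of 0.78 and a C4-C1 bond order of 0.49. The carbonyl link stands at a C3-O7 bond order of 1.15.

How far has each bond come? C4-C3 has made 18% of its change in bond order, C1-O7 has made 70% of its change in bond order, and C4-C1 has made 52% of its change in bond order. The three forming and breaking bonds have made 46% of their change in bond order on average, with a synchronicity of 0.69 at the transition state.

That brings me to the look of the transition state. The blind forecast that the transition state would be late does not hold: this is a central transition state.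

And the sequence along the path? Along the path C1-O7 changes before C4-C3, and along the path C4-C1 lags behind C1-O7.

Next I look at electrons. Partner B has given up 0.31 e of charge at the transition state, and partner A has taken up 0.31 e of charge at the transition state. I pair the frontier orbitals across the two molecules, and the gap from the HOMO of partner B to the LUMO of partner A at B3LYP-D3(BJ)/def2-SVP, 6.7 eV, is smaller than the gap from the HOMO of partner A to the LUMO of partner B at B3LYP-D3(BJ)/def2-SVP, 7.9 eV.

Now I need energies. Unless something else is named, an energy here is an electronic energy at ωB97M-V/def2-TZVP on geometries from B3LYP-D3(BJ)/def2-SVP in the gas phase, and a barrier is counted from the separated molecules.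

What does it cost to bend each molecule into its shape at the saddle point? The electronic distortion energy of partner A at B3LYP-D3(BJ)/def2-SVP in the gas phase, 95.7 kcal/mol, is larger than that of partner B, 12.0 kcal/mol. I set the attraction beside that cost. The 95.7 kcal/mol of electronic energy to distort partner A, the 12.0 kcal/mol of electronic energy to distort partner B and the electronic interaction energy of -28.7 kcal/mol between them add up to the barrier of 79.0 kcal/mol in electronic energy above the separated molecules at B3LYP-D3(BJ)/def2-SVP in the gas phase.

One height remains, the one I came for. For the step as a whole, the calculation yields a barrier in electronic energy above the separated molecules at ωB97M-V/def2-TZVP//B3LYP-D3(BJ)/def2-SVP in the gas phase that comes to 84.6 kcal/mol. The blind forecast of 72.0 kcal/mol for the barrier in electronic energy above the separated molecules at ωB97M-V/def2-TZVP//B3LYP-D3(BJ)/def2-SVP in the gas phase was 12.6 kcal/mol too low.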